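Trust nothing yet but the drawing, and begin at the reactant end of the path, where two separate molecules stand and neither new bond exists. The whole step as drawn is `C/[N+:7]([O-:2])=[CH:1]/c1ccccc1Cl.C[C:4]#[C:9]C(F)(F)F>>C[N:7]1[O:2][C:9](C(F)(F)F)=[C:4](C)[C@@H:1]1c1ccccc1Cl`.

The molecule on the left is `C/[N+:7]([O-:2])=[CH:1]/c1ccccc1Cl`. N7 carries a formal positive charge, a methyl group and O2, and O2 carries the formal negative charge. N7 is double-bonded to C1, and C1 holds one hydrogen and a benzene ring with a chlorine on the carbon next to the point of attachment. The other molecule is `C[C:4]#[C:9]C(F)(F)F`. C4 and C9 are joined by a triple bond; C4 bears a methyl group and C9 bears the trifluoromethyl group.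

The drawing on the right is `C[N:7]1[O:2][C:9](C(F)(F)F)=[C:4](C)[C@@H:1]1c1ccccc1Cl`, a ring of five atoms. Walk round it and check each link: N7 to O2, O2 to C9, C9 to C4, C4 to C1, C1 back to N7. Two of those links are absent on the left. C1-C4 forms, joining the aryl-bearing carbon to the methyl-bearing carbon, and O2-C9 forms, joining the oxygen to the carbon with the trifluoromethyl group. C1-N7 drops to a single bond. C4-C9 is drawn triple on the left and double on the right.

As drawn, from left to right, this step is a 1,3-dipolar cycloaddition of a nitrone to an alkyne.

A sceptic fixes the terms of any count at the outset. Unless something else is named, barriers are counted from the complex of the two partners and given in electronic energy, in the gas phase, at B3LYP-D3(BJ)/def2-SVP. By bond order is meant the Wiberg bond order in the IAO basis.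

Now the saddle point itself, with C1, C4, O2 and C9 as the atoms to watch. Where on the path does it lie? The transition state is reached at 46% of the stretch of the path in which the bonds change. And how far apart do C1 and C4, and O2 and C9, stand there? Once 46% of the stretch of the path in which the bonds change lies behind, the electronic energy at B3LYP-D3(BJ)/def2-SVP in the gas phase has come to 18.2 kcal/mol above the complex of the two partners; C1-C4 measures 2.23 Å (bond order 0.32), O2-C9 measures 2.01 Å (0.35). How much of their change in bond order have the two forming bonds made by then? The two forming bonds have made 34% of their change in bond order at the transition state, on average: by that measure (under 40% early, over 60% late) it is early; where it lies on the way, in per cent of the stretch, is another measure.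

What does reaching that point cost? The climb comes out as a barrier of 18.2 kcal/mol above the complex of the two partners, in electronic energy at B3LYP-D3(BJ)/def2-SVP in the gas phase. Beside it stands a barrier of 19.4 kcal/mol above the complex of the two partners, in electronic energy at ωB97M-V/def2-TZVP//B3LYP-D3(BJ)/def2-SVP in the gas phase.

Along the path the bonds change in one stage. What lengths and orders do C1-C4 and O2-C9 show on the far side of the barrier? Once 97% of the stretch of the path in which the bonds change lies behind, the electronic energy at B3LYP-D3(BJ)/def2-SVP in the gas phase has come to 19.8 kcal/mol below the complex of the two partners; C1-C4 measures 1.61 Å (bond order 0.91), O2-C9 measures 1.45 Å (0.96). The path goes on beyond the point at 97% of that stretch: the energy there is still 14.8 kcal/mol above the minimum at the product end of the path. The calculation gives a reaction energy that comes to -34.6 kcal/mol between the minima at the two ends of the path, in electronic energy at B3LYP-D3(BJ)/def2-SVP in the gas phase.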